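In the step `C/[CH:3]=[N:1]/[C@:6](C)(O)[NH:4]C>>C[C@@H:3](/[N:1]=[C:6](/C)O)[NH:4]C`, the groups at the reacting atoms can be read off the drawing: C3 carries a methyl group and a hydrogen and is double-bonded to N1, while C6 carries a methyl group and a hydroxyl group and is singly bonded to both N1 and N4. This step is classed by the bonds that change in it: a carbon-nitrogen bond forms, a carbon-nitrogen bond breaks, a carbon-nitrogen single bond becomes a double bond and a carbon-nitrogen double bond becomes a single bond; the other members are steps that start from one molecule, taken from a public data set and computed anew, that share this pattern. Of a structure only the changing bonds, and which of them have an atom in common, decide on membership; 10 non-hydrogen atoms is the largest member's size. The reactant is a single open-chain molecule in which N1 links C3 to C6, and N4, which carries one hydrogen and a methyl group, stands on C6. The chain from N4 to C3 runs through C6 and N1. In the step this methylamino group passes from C6 to C3 across N1: the N4-C3 bond forms, the C6-N4 bond breaks, C3-N1 drops to a single bond and C6-N1 rises to a double bond. At the saddle point the reacting atoms N1, C3, N4 and C6 form a ring of four atoms. The product `C[NH:4][C@@H:3](C)/[N:1]=[C:6](/C)O` is an isomer of the reactant, and the new N4-C3 bond gives C3 the methylamino group beside its methyl group, its hydrogen and N1, while C6 now bears its methyl group and hydroxyl group on the new double bond to N1. The stereocentre drawn at C6 in the reactant stands at C3 in the product. Barriers from the minimum at the reactant end of the path, in electronic energy, in the gas phase, on geometries optimised at B3LYP-D3(BJ)/def2-SVP. This step's barrier reads 51.1 kcal/mol at B3LYP-D3(BJ)/def2-SVP and 50.1 kcal/mol at ωB97M-V/def2-TZVP, a move by -1.0 kcal/mol. Among the 116 steps of its class computed alike the median move is -1.3 kcal/mol; between -3.4 kcal/mol and +0.4 kcal/mol lie eight of ten: this step lies inside that span. A median move of -1.3 kcal/mol is less than the scatter around it: the allowance counts for more than the median; for a next step of this class computed alike, add the class's median to its barrier at B3LYP-D3(BJ)/def2-SVP and allow 2.1 kcal/mol either way for the barrier at ωB97M-V/def2-TZVP: the sum lay that near in eight of ten or more of the steps counted. This step's own barriers, 51.1 kcal/mol at B3LYP-D3(BJ)/def2-SVP and 50.1 kcal/mol at ωB97M-V/def2-TZVP, differ by 1.0 kcal/mol; adding the median gives 49.8 kcal/mol and leaves 0.3 kcal/mol: within the allowance. This step is one of the 116 steps counted.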